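Look at the drawing with me: `N#CC[N:6]=[N+:1]=[N-:9].CC(=O)c1ccc(C[C:5]#[CH:7])cc1>>CC(=O)c1ccc(C[c:5]2[n:9][n:1][n:6](CC#N)[cH:7]2)cc1`. What sits on the reacting atoms? On the azide, N6 carries a cyanomethyl group, and the methylene carbon stands between N6 and the cyano group. N1 is the central nitrogen, with the formal plus charge. N9 stands at the end of the chain, with the formal minus charge and no substituent. On the alkyne, C7 is the terminal carbon and bears a hydrogen. C5 bears a methylene group, and that methylene links to a benzene ring with an acetyl group para to it.

Which bonds must form? Compare the two sides of the drawing: N6-C7 forms and N9-C5 forms. The product holds a new ring, with the cyanomethyl group on N6 and the benzylic methylene on C5, and C7 keeps its hydrogen.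

The step drawn here, read from left to right, is a 1,3-dipolar cycloaddition of an azide to an alkyne.

Now to the calculation. The saddle point and the minima on both sides were optimised at B3LYP-D3(BJ)/def2-SVP, and that is the geometry's own level. B3LYP-D3(BJ)/def2-TZVP and ωB97X-D/def2-SVP enter as single points on those structures. That leaves two questions open for you. How high is the barrier at each level? And how far does the number differ from level to level?

Unless something else is named, an energy here is an electronic energy at B3LYP-D3(BJ)/def2-SVP in the gas phase and a barrier is counted from the complex of the two partners.

Begin with the shifts. Keep the functional and change the basis set: from B3LYP-D3(BJ)/def2-SVP to B3LYP-D3(BJ)/def2-TZVP//B3LYP-D3(BJ)/def2-SVP the barrier, counted from the complex of the two partners, rises by 1.8 kcal/mol; both barriers are in electronic energy in the gas phase. Now keep the basis set and change the functional: from B3LYP-D3(BJ)/def2-SVP to ωB97X-D/def2-SVP//B3LYP-D3(BJ)/def2-SVP the barrier, counted from the complex of the two partners, rises by 3.5 kcal/mol; both barriers are in electronic energy in the gas phase.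

And the barriers themselves? In the calculation, keeping the structures of the saddle point and of the minima on both sides as B3LYP-D3(BJ)/def2-SVP gave them, the barrier in electronic energy above the complex of the two partners in the gas phase is 20.5 kcal/mol at B3LYP-D3(BJ)/def2-SVP, 22.3 kcal/mol at B3LYP-D3(BJ)/def2-TZVP and 24.0 kcal/mol at ωB97X-D/def2-SVP.

What about the whole step, from one end of the path to the other? You start from a reaction energy that comes to -68.1 kcal/mol between the minima at the two ends of the path, in electronic energy at B3LYP-D3(BJ)/def2-SVP in the gas phase. Next comes a reaction energy that comes to -61.7 kcal/mol between the minima at the two ends of the path, in electronic energy at B3LYP-D3(BJ)/def2-TZVP//B3LYP-D3(BJ)/def2-SVP in the gas phase. For the third level you have a reaction energy that comes to -75.6 kcal/mol between the minima at the two ends of the path, in electronic energy at ωB97X-D/def2-SVP//B3LYP-D3(BJ)/def2-SVP in the gas phase.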